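`CC(C)(C)[C@@:3]1(C)[C:8](C)=[CH:2][C:7]1=O`

The reactant has a ring of four carbon atoms, and one ring atom bears a carbonyl oxygen. C7 is that carbonyl carbon. On one side of it stands C3, a saturated ring carbon with no hydrogen, which bears a methyl group and a tert-butyl group. On the other side stands C2, the only ring carbon that bears a hydrogen. C2 is joined by the ring double bond to C8, which bears a second methyl group and closes the ring to C3. The reaction as drawn is `CC(C)(C)[C@@:3]1(C)[C:8](C)=[CH:2][C:7]1=O>>CC(C)(C)/[C:3](C)=[C:8](/C)[CH:2]=[C:7]=O`. Comparing the two sides, C7-C3 breaks, and the ring is gone from the right-hand structure. The oxygen stays on C7 on both sides. C7-C2 rises to a double bond, so C7 carries two double bonds, one to C2 and one to oxygen. C2-C8 drops to a single bond, and C8-C3 rises to a double bond. C3 thereby loses its stereocentre, and the right-hand structure carries the methyl and tert-butyl groups on a carbon of the new double bond. The step drawn here, read from left to right, is an electrocyclic ring opening of a cyclobutenone to a vinylketene.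

Putting heights on this change takes a convention for the energies. Barriers are counted from the minimum at the reactant end of the path; unless something else is named they are given in electronic energy, in the gas phase, at B3LYP-D3(BJ)/def2-SVP. The bond orders are of Wiberg's kind, in the IAO basis. The bond to watch along the path is C7-C3, the one that breaks. Once 1% of the stretch of the path in which the bonds change lies behind, the electronic energy at B3LYP-D3(BJ)/def2-SVP in the gas phase has come to 13.6 kcal/mol above the minimum at the reactant end of the path; C7-C3 measures 1.66 Å (bond order 0.85). The same bond gives a measure of progress. At what point of the stretch is the change in C7-C3 at its midpoint? C7-C3 has made half of its change by 45% of the stretch of the path in which the bonds change. Where does the transition state lie? The transition state lies at 52% of that stretch. How far has the bond change come at that saddle point? Judged by how far the bond change has come at the transition state, 62% (under 40% early, over 60% late), the transition state is late; the per cent of the stretch says where it lies on the way, which is another measure. How high does the saddle point stand? The calculation gives a 31.8 kcal/mol barrier above the minimum at the reactant end of the path, in electronic energy at B3LYP-D3(BJ)/def2-SVP in the gas phase, beside a 35.4 kcal/mol barrier above the minimum at the reactant end of the path, in electronic energy at ωB97M-V/def2-TZVP//B3LYP-D3(BJ)/def2-SVP in the gas phase. The path runs in one stage. Past the saddle point, C7-C3 is once more the bond to look at. Once 75% of the stretch of the path in which the bonds change lies behind, the electronic energy at B3LYP-D3(BJ)/def2-SVP in the gas phase has come to 27.4 kcal/mol above the minimum at the reactant end of the path; C7-C3 measures 2.47 Å (bond order 0.14). At 75% of that stretch the path is not yet at its end: the energy there lies 17.0 kcal/mol above the minimum at the product end of the path. The step has a reaction energy between the minima at the two ends of the path, in electronic energy at B3LYP-D3(BJ)/def2-SVP in the gas phase that comes to 10.4 kcal/mol.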